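In `N#CC[C:6](CC#N)=[S+:1][O-:5].FC(F)(F)OC[C:8]#[CH:3]>>N#CC[C:6]1(CC#N)[S:1][O:5][C:8](COC(F)(F)F)=[CH:3]1` two bonds have to be made, C6-C3 and O5-C8, and no bond is drawn as breaking. The step drawn here, read from left to right, is a 1,3-dipolar cycloaddition of a sulfine (a thiocarbonyl oxide) to an alkyne.

The sulfine `N#CC[C:6](CC#N)=[S+:1][O-:5]` holds three of the reacting atoms in a row: C6 is doubly bonded to S1, and S1 is singly bonded to O5, with a formal positive charge on S1 and a formal negative charge on O5. C6 carries no hydrogen; it bears two identical cyanomethyl groups, each a methylene linked to a cyano group. The alkyne `[CH:3]#[C:8]COC(F)(F)F` is terminal. Its C3 bears one hydrogen, and its C8 bears a methylene group whose oxygen carries a trifluoromethyl group. The two alkyne carbons therefore differ, and the drawing pairs them with the ends of the sulfine in one definite way: C6 joins the hydrogen-bearing C3, and O5 joins the substituted C8.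

The C6-S1 bond drops to a single bond. C3-C8, a triple bond in the alkyne, is drawn as a double bond on the product side. S1-O5 is drawn as a single bond on both sides, and the formal charges on S1 and O5 are absent from the product. At the saddle point the reacting atoms C6, S1, O5, C8 and C3 form a ring of five atoms.

The product `N#CC[C:6]1(CC#N)[CH:3]=[C:8](COC(F)(F)F)[O:5][S:1]1` contains a new five-membered ring, closed by the new bonds C6-C3 and O5-C8. In it, C6 bears S1, C3 and both cyanomethyl groups, C3 retains its hydrogen, and C8 bears O5 and the methylene side chain.

Electronic energies in the gas phase, barriers from the separated molecules; both levels on geometries from B3LYP-D3(BJ)/def2-SVP. The barrier of this step: 17.1 kcal/mol at B3LYP/def2-SVP; 8.4 kcal/mol at B3LYP-D3(BJ)/def2-SVP; the move, -8.7 kcal/mol. Of its class 511 steps are computed alike: for them that move has a median of -8.9 kcal/mol, and eight of ten lie between -10.6 kcal/mol and -6.8 kcal/mol: this step lies inside that span. What to allow for on a next step of this class computed alike: 2.1 kcal/mol around the barrier at B3LYP/def2-SVP with the class's median added, as in eight of ten or more of these steps. Tried on this step: 8.2 kcal/mol expected, 8.4 kcal/mol found at B3LYP-D3(BJ)/def2-SVP: off by 0.2 kcal/mol, inside the allowance. Oxidised sulfur needs a larger basis than def2-SVP. This step's barrier is better taken from ωB97M-V/def2-TZVP, which on the same geometries gives 18.2 kcal/mol.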